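A: Start with the reactant as drawn, `N#C[C:8]1=[C:9](c2ccoc2)[C@@H:4]2O[C@H:3]1[CH:5]=[CH:6]2`. C3 and C4 are the bridgehead carbons, each with one hydrogen, and the ring oxygen links them. Two carbon-carbon double bonds span the bridgeheads. One runs between C8 and C9: C8 bears the cyano group and C9 bears a furyl ring. The other runs between C5 and C6, and these two carbons carry hydrogen alone.

B: Does each bridgehead touch both of those units?

A: Yes. C3 is bonded to C5 and C8, and C4 is bonded to C6 and C9. Either two-carbon unit can leave. The oxygen stays in the ring that remains, a furan.

B: Take the bare unit.

A: That is the loss of less substituted bridge, `N#C[C:8]1=[C:9](c2ccoc2)[C@@H:4]2O[C@H:3]1[CH:5]=[CH:6]2>>N#C[c:8]1[c:9](-c2ccoc2)[cH:4]o[cH:3]1.[CH:6]#[CH:5]`. C4-C6 and C3-C5 break. C5 and C6 leave as acetylene, `C#C`. The substituted ring stays as `N#Cc1cocc1-c1ccoc1`, with the cyano group and the furyl ring on neighbouring carbons.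

B: And the unit with the substituents?

A: That is the loss of more substituted bridge, `N#C[C:8]1=[C:9](c2ccoc2)[C@@H:4]2O[C@H:3]1[CH:5]=[CH:6]2>>N#C[C:8]#[C:9]c1ccoc1.o1[cH:4][cH:6][cH:5][cH:3]1`. C4-C9 and C3-C8 break. C8 and C9 leave as the alkyne `N#CC#Cc1ccoc1`, which keeps both substituents. C3, C4, C5 and C6 end up with the oxygen in plain furan, `c1ccoc1`.

B: One reactant, then, and two different pairs of bonds. What would one foresee from the drawings alone?

A: The forecaster reasoned that both paths would build a furan ring and open the bicyclic framework. It judged that the driving forces would be broadly comparable. It thought the expelled alkyne would set the difference. The forecaster pictured that alkyne as the dienophile of the forward cycloaddition. A cyano-bearing alkyne should be strongly electron poor, and the furan partner should be electron rich. The forecaster expected that this pairing would stabilise the transition state for breaking C3-C8 and C4-C9 by a donor-acceptor interaction. Bare acetylene would have no polarising group, and it would offer no such help. The forecaster expected that the loss of more substituted bridge would have the lower barrier, and it guessed a figure for the gap.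

B: And the barriers?

A: Barriers are counted from the reactant at its lowest located minimum; unless something else is named they are given in electronic energy, in the gas phase, at ωB97M-V/def2-TZVP//B3LYP-D3(BJ)/def2-SVP. The blind forecast that the loss of more substituted bridge path would have the lower barrier holds: the barrier in electronic energy above the reactant at its lowest located minimum at ωB97M-V/def2-TZVP//B3LYP-D3(BJ)/def2-SVP in the gas phase on the loss of less substituted bridge path, 44.2 kcal/mol, is higher than that on the loss of more substituted bridge path, 41.4 kcal/mol. As for the size of the gap, the blind forecast of 6.0 kcal/mol for the gap by which the loss of more substituted bridge path would lie below the other, both barriers taken in electronic energy above the reactant at its lowest located minimum at ωB97M-V/def2-TZVP//B3LYP-D3(BJ)/def2-SVP in the gas phase, came out 3.2 kcal/mol too large.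

B: What do the two saddle points look like?

A: Bond orders are Wiberg bond orders in the IAO basis, at B3LYP-D3(BJ)/def2-SVP. For the departure of the bare unit, the optimised structure has lengths of 2.19 Å for C4-C6 and 2.14 Å for C3-C5 at the transition state of the loss of less substituted bridge path, and at the transition state of the loss of less substituted bridge path, C4-C6 and C3-C5 are about equally far along. For the departure of the substituted unit, C3-C8 at the transition state of the loss of more substituted bridge path, 2.25 Å, is longer than C4-C9, 2.06 Å.

B: Set the two paths side by side, then. Where does the calculation come down?

A: The loss of more substituted bridge path is favoured over the loss of less substituted bridge path, of the paths computed. The barrier in electronic energy above the reactant at its lowest located minimum at ωB97M-V/def2-TZVP//B3LYP-D3(BJ)/def2-SVP in the gas phase of the loss of less substituted bridge path lies 2.8 kcal/mol above that of the loss of more substituted bridge path.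

B: How far have the breaking bonds come on average at the two saddle points?

A: The mean share of their change in bond order that the two breaking bonds have made at the transition state of the loss of more substituted bridge path, 60%, and that at the transition state of the loss of less substituted bridge path, 61%, are about the same.

B: And how evenly do the two bonds of each path go?

A: The synchronicity at the transition state of the loss of more substituted bridge path, 0.90, is smaller than that at the transition state of the loss of less substituted bridge path, 0.98.

B: Where does each saddle point lie along its own path?

A: The transition state of the loss of more substituted bridge path is central, and the transition state of the loss of less substituted bridge path is late.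

B: What about the two sides once the fragments have separated?

A: The reaction energy in electronic energy between the separate, relaxed molecules of the two sides at ωB97M-V/def2-TZVP//B3LYP-D3(BJ)/def2-SVP in the gas phase on the loss of less substituted bridge path, 20.3 kcal/mol, is higher than that on the loss of more substituted bridge path, 19.0 kcal/mol.

B: And the same two barriers on the method used for the geometries?

A: The barrier in electronic energy above the reactant at its lowest located minimum at B3LYP-D3(BJ)/def2-SVP in the gas phase on the loss of more substituted bridge path, 34.4 kcal/mol, is lower than that on the loss of less substituted bridge path, 40.3 kcal/mol.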